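In `C[C:8](O)([C:4](N)=[CH2:1])[NH2:5]>>C[C:8]1(O)[CH2:1][C:4]1(N)[NH2:5]`, as drawn, an amino group sits on each of the neighbouring carbons C4 and C8. A carbon-carbon bond forms, a carbon-nitrogen bond forms, a carbon-nitrogen bond breaks and a carbon-carbon double bond becomes a single bond: this pattern the step shares with the other members of its class, steps that start from one molecule, all from two public data sets, all recomputed alike. Of a structure only the changing bonds, and which of them have an atom in common, decide on membership; 10 non-hydrogen atoms is the largest member's size. The reactant `[CH2:1]=[C:4](N)[C:8](C)([NH2:5])O` is an open-chain alkene whose double bond joins the methylene end C1 to C4. Beside its amino group and that double bond, C4 has C8 as its third neighbour. C8 bears four groups and no hydrogen: a methyl group, a hydroxyl group, the amino group with nitrogen N5, and C4. The amino group on C4 has a nitrogen of its own, which carries no label. In the step, N5 leaves C8: the C8-N5 bond breaks. N5 passes to the neighbouring carbon, where the C4-N5 bond forms. The methylene end C1 attaches to C8 through the new bond C8-C1, and the C4-C1 double bond drops to a single bond. At the saddle point the reacting atoms C1, C4, C8 and N5 form a ring of four atoms. The product `C[C:8]1(O)[CH2:1][C:4]1(N)[NH2:5]` is a cyclopropane, and its three-membered ring of C1, C4 and C8 is new; C4 now bears two amino groups, C8 a methyl and a hydroxyl group, and C1 two hydrogens. The geometries come from B3LYP-D3(BJ)/def2-SVP; the barriers, electronic energies in the gas phase, count from the minimum at the reactant end of the path. 74.0 kcal/mol at B3LYP-D3(BJ)/def2-SVP, 77.0 kcal/mol at ωB97M-V/def2-TZVP: this step's barrier moves by +3.0 kcal/mol between the two. Of its class 182 steps are computed alike: for them that move has a median of -1.7 kcal/mol, and eight of ten lie between -3.8 kcal/mol and +2.4 kcal/mol: this step lies over the upper end of that span. A median move of -1.7 kcal/mol is less than the scatter around it: the allowance counts for more than the median; for a next step computed alike expect the barrier at ωB97M-V/def2-TZVP within 4.1 kcal/mol of its barrier at B3LYP-D3(BJ)/def2-SVP plus the class's median: eight of ten or more of the counted steps lay inside. If nothing is added, this step's barrier at B3LYP-D3(BJ)/def2-SVP is 3.0 kcal/mol off the one at ωB97M-V/def2-TZVP; once the median is added the distance is 4.7 kcal/mol (the sum: 72.3 kcal/mol): outside the allowance; here the barrier at B3LYP-D3(BJ)/def2-SVP taken as it is lies nearer than the sum. The 182 steps counted include this step.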